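The question: how high is the barrier of the step `c1c(C(F)(F)F)cc(cc1C(F)(F)F)NC(=O)Nc1[c:6](cccn1)[O-:2].[CH3:8][Br:4]>>c1c(NC(=O)Nc2[c:6]([O:2][CH3:8])cccn2)cc(cc1C(F)(F)F)C(F)(F)F.[Br-:4]`, and what does that number depend on? The bond O2-C8 has to form and the bond C8-Br4 has to break. O2 is the oxygen on ring carbon C6 of the pyridine ring and bears the formal negative charge of the substrate; C8 is the carbon of the bromomethane, and Br4 is its halogen. In the products O2 is bonded to C8 and Br4 stands alone as bromide. The drawing shows an SN2 attack on an alkyl halide by an aryloxide.

Two things about the barrier are open: which kind of energy does it use, and from which zero is it counted? Values are gas-phase electronic energy, measured from the separated molecules, except where stated. The source of both energies and geometries is OrbMol v2, which is a neural network potential. For the saddle point of this step, the calculation gives a barrier of 5.9 kcal/mol, in electronic energy, above the isolated molecules. One initial conformer stands behind the barrier.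

What does the number become once the vibrations enter? The treatment of low modes after Grimme gives each vibration an entropy between that of a harmonic oscillator and that of a free rotor, closer to the rotor the softer the vibration, while zero-point energy and enthalpy stay harmonic. With that treatment the saddle point carries a barrier of 17.9 kcal/mol, in free energy (298 K, 1 atm, low modes treated after Grimme), above the separate molecules. Put as a shift, in free energy, the barrier from the isolated molecules lies 12.0 kcal/mol above its value in electronic energy.

Now the zero of the count. The reactants offer two: the separate molecules, and the two partners bound to each other. Taking the bound pair as zero gives a barrier of 13.9 kcal/mol, in electronic energy, above the partners' complex. Counting from the complex of the two partners instead of the isolated molecules adds 8.0 kcal/mol to the electronic barrier. The free-energy value from the bound pair is a barrier of 15.2 kcal/mol, in free energy, above the complex of both partners. The potential imitates ωB97M-V in def2-TZVPD.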